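`COC(=O)[C@@H:6]([CH3:2])[O:5][C:8](SC)=[S:9]`

Start with the ring of six atoms at the saddle point of this step, the reacting atoms H2, C2, C6, O5, C8 and S9. You can find each of them in the reaction as drawn: `COC(=O)[C@@H:6]([CH3:2])[O:5][C:8](SC)=[S:9]>>COC(=O)[CH:6]=[CH2:2].CS[C:8](=[O:5])[SH:9]`. As drawn, from left to right, this step is a Chugaev elimination.

What do you have on the left? One molecule, `COC(=O)[C@@H](C)OC(=S)SC`. And on the right? Two molecules: the alkene methyl acrylate, `C=CC(=O)OC`, and `CSC(=O)S`, a carbonyl compound with a methylthio group and a sulfur that carries a hydrogen.

Now take the reactant atom by atom, and begin at C6. As drawn it is a stereocentre, and it bears four different things: one hydrogen, the methyl group whose carbon is C2, an ester group and O5. What does C2 carry? Three hydrogens, and H2 is one of them. O5 links C6 to C8. C8 bears S9 through a double bond, and it also bears the methylthio group.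

Which bonds change? Walk around the ring of the saddle point. H2-C2 breaks, and H2 goes to sulfur, where H2-S9 forms. C6-O5 breaks, which parts the ester half of the molecule from the sulfur-bearing fragment. That makes two bonds that break and one that forms.

Three more bonds change their order. C2-C6 rises to a double bond, and this is the alkene of methyl acrylate. O5-C8 rises to a double bond, and this is the carbonyl of the second product. C8-S9 drops to a single bond.

What stays put? The ester group stays on C6, and C6 keeps its own hydrogen, but it is a stereocentre no longer, because it now carries a double bond. C2 ends as a methylene end with its two remaining hydrogens. The methylthio group stays on C8, and S9 ends up bearing the former H2.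

You now have every atom of the ring and every bond that changes in this one step. How far along its path, then, does the saddle point lie, and where does this step stand among its like?

Energies are electronic, at B3LYP-D3(BJ)/def2-SVP in the gas phase, counted from the minimum at the reactant end of the path; how far a bond has come means the share made of its change in Wiberg bond order between the path's two ends. The step has a barrier of 36.6 kcal/mol and a reaction energy of +2.2 kcal/mol. At the saddle point H2-S9 measures 1.86 Å (bond order 0.28), H2-C2 measures 1.21 Å (bond order 0.63) and C6-O5 measures 2.05 Å (bond order 0.33). At the saddle point the three forming and breaking bonds have come 42% of their way on the mean; its class, 42 steps computed alike, has a median of 45%, with eight of ten from 40% to 50%: this step lies inside that span. Up to a reaction energy of +2.6 kcal/mol, their median, these steps make up the half with the lower reaction energies, with saddle points at a median of 41%; the other half at 48%: in this class the bonds have come less far at the saddle points of the steps with the lower reaction energies; this step is of the half with the lower reaction energies. Three classes computed alike, in the order of their median reaction energies, each with that median and with the median of how far the bonds have come at its saddle points: a diimide reduction of an alkyne, 67 steps: -89.5 kcal/mol, 15%; a 1,3-dipolar cycloaddition of a nitrone to an alkene, 415 steps: -20.9 kcal/mol, 39%; this step's class, 42 steps: +2.6 kcal/mol, 45%.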